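The forecaster in this case could see the two structures, the bonds that change, the level, the medium and the questions asked, and it could see no number of the calculation: no energy of the saddle point and no length of a forming bond.

Drawn with its labels, the step runs `CC[C:5]#[N+:6][CH2-:2].CC[C:3]#[C:4]C>>CC[C:5]1=[N:6][CH2:2][C:4](C)=[C:3]1CC`. As drawn, from left to right, this step is a 1,3-dipolar cycloaddition of a nitrile ylide to an alkyne. Partner A is `[CH2-:2][N+:6]#[C:5]CC`, which bears C2, C5 and N6, and partner B is `C[C:4]#[C:3]CC`, which bears C3 and C4. Partner A is drawn with a positive charge on N6 and a negative charge on C2, and an ethyl group stands on C5. In partner B, C3 carries an ethyl group and C4 a methyl group. C5-C3 forms and C2-C4 forms. C3-C4 is drawn triple in partner B and double in the product, and C5-N6 is drawn triple in partner A and double in the product. The product has a five-membered ring.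

From these structures the forecaster reasoned that C2 would be strongly nucleophilic and would carry most of the negative charge, and it reasoned that C5 would be the electrophilic end, a ranking that is probably mistaken, since in a simple nitrile ylide the nitrile carbon, here C5, is usually the more nucleophilic end. It expected the alkyl-substituted alkyne to be nearly symmetric electronically and a weak acceptor. The forecaster thought that the high energy of the dipole and its small gap to the alkyne should keep the intrinsic barrier down. It expected the ethyl and methyl groups to raise the barrier slightly. The forecaster judged from this balance what the barrier above the complex of the two partners should be. The forecaster argued, from the polarity it had assumed, that a nucleophilic C2 and a nearly symmetric alkyne should make C2-C4 the shorter of the two forming bonds at the transition state. The forecaster reasoned that the strong exothermicity of turning a reactive dipole and an alkyne into the ring should place the transition state early, and it expected both forming bonds to be still long.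

The calculation can now be set beside this reasoning, energies first. The level is ωB97X-D/def2-TZVP//B3LYP-D3(BJ)/def2-SVP in the gas phase, the energies are given in electronic energy and a barrier is counted from the complex of the two partners, unless something else is named. The calculation first offers a barrier that comes to 8.7 kcal/mol in electronic energy above the separated molecules at B3LYP-D3(BJ)/def2-SVP in the gas phase. The 10.5 kcal/mol of electronic energy to distort partner A, the 8.3 kcal/mol of electronic energy to distort partner B and the electronic interaction energy of -10.1 kcal/mol between them add up to the barrier of 8.7 kcal/mol in electronic energy above the separated molecules at B3LYP-D3(BJ)/def2-SVP in the gas phase. Of the two distortion costs, the electronic distortion energy of partner B at B3LYP-D3(BJ)/def2-SVP in the gas phase, 8.3 kcal/mol, is smaller than that of partner A, 10.5 kcal/mol. Next comes a barrier that comes to 18.0 kcal/mol in electronic energy above the complex of the two partners at ωB97X-D/def2-TZVP//B3LYP-D3(BJ)/def2-SVP in the gas phase. The blind forecast of 12.0 kcal/mol for the barrier in electronic energy above the complex of the two partners at ωB97X-D/def2-TZVP//B3LYP-D3(BJ)/def2-SVP in the gas phase came out 6.0 kcal/mol too low. The step as a whole carries a reaction energy that comes to -86.1 kcal/mol in electronic energy between the minima at the two ends of the path at ωB97X-D/def2-TZVP//B3LYP-D3(BJ)/def2-SVP in the gas phase.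

The geometry of the saddle point is the next question. The optimised structure has C5-C3 measuring 2.44 Å at the transition state. The forecast of 2.45 Å for C5-C3 came out 0.01 Å too long, which counts as a hit. For the other forming bond the structure shows C2-C4 measuring 2.51 Å, and the forecast of 2.25 Å for C2-C4 came out 0.26 Å too short. The guess that C2-C4 would be the shorter of the two forming bonds did not hold. For comparison, the same two bonds come to C5-C3 measuring 1.49 Å at the product end of the path and C2-C4 measuring 1.51 Å.

The motion across the saddle point comes next. The path has a single stage, and the structure has a single imaginary frequency of 327i cm-1. C5-C3 makes up 28% of the stretching of the two forming bonds in the imaginary mode, and C2-C4 makes up 72% of the stretching of the two forming bonds in the imaginary mode.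

Bond orders then describe the electronic side of the same structure. Charges are IAO charges and bond orders are Wiberg bond orders in the IAO basis, at B3LYP-D3(BJ)/def2-SVP. The new bonds appear as C5-C3 with a bond order of 0.20 at the transition state and C2-C4 with a bond order of 0.20. Beside these stand C3-C4 with a bond order of 2.58 and C2-N6 with a bond order of 1.46. The two forming bonds have made 19% of their change in bond order on average, with a synchronicity of 0.98 at the transition state. C2-C4 and C5-C3 are about equally far along at the transition state. As to where the saddle point lies, the blind forecast that the transition state would be early holds: the saddle point is early.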